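`N[C:4](=O)[CH2:5][NH:1][OH:9]`

The bonds that change run around a ring of five atoms at the saddle point: C4, C5, N1, O9 and H9. The starting molecule is `N[C:4](=O)[CH2:5][NH:1][OH:9]`. Its amide carbon C4 is joined to the methylene carbon C5, C5 to the nitrogen N1, N1 to the oxygen O9, and O9 carries the hydrogen H9. H9 and C4 are the two ends of that chain, and the ring is closed where they meet.

Reading the products off the drawing, `[O-:9][NH+:1]=[CH2:5]` and `N[CH:4]=O`, tells what has to happen. The C4-H9 bond forms. The C5-C4 bond breaks, and the molecule comes apart into two pieces. The O9-H9 bond breaks as well. The C5-N1 bond rises to a double bond, with a positive formal charge on N1 and a negative one on O9. The whole step is `N[C:4](=O)[CH2:5][NH:1][OH:9]>>[O-:9][NH+:1]=[CH2:5].N[CH:4]=O`.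

The saddle point and the minima on both sides of it were optimised at B3LYP-D3(BJ)/def2-SVP, and the other levels were applied as single points on those same structures. What I want from a paper is a barrier, and here several are on offer. How high is the barrier at the level of the geometries? How much does the number move when the level changes? A word on conventions comes before any energy: barriers are counted from the minimum at the reactant end of the path; unless something else is named they are given in electronic energy, in the gas phase, at B3LYP-D3(BJ)/def2-SVP.

I take the dispersion term before anything else: at B3LYP-D3(BJ)/def2-SVP, in electronic energy, the D3(BJ) dispersion term moves the barrier, counted from the minimum at the reactant end of the path, by 0.1 kcal/mol, which counts as about the same. Next comes a change of both the method and the basis set: set against B3LYP-D3(BJ)/def2-SVP, M06-2X/def2-TZVP//B3LYP-D3(BJ)/def2-SVP raises the barrier, counted from the minimum at the reactant end of the path, by 8.4 kcal/mol, both in electronic energy in the gas phase. For the remaining level, set against B3LYP-D3(BJ)/def2-SVP, ωB97M-V/def2-TZVP//B3LYP-D3(BJ)/def2-SVP raises the barrier, counted from the minimum at the reactant end of the path, by 7.4 kcal/mol, both in electronic energy in the gas phase.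

Now the barriers themselves, in the same order. The geometry's own level gives a barrier of 50.3 kcal/mol in electronic energy above the minimum at the reactant end of the path at B3LYP-D3(BJ)/def2-SVP in the gas phase. With the dispersion term left out, the result is a barrier of 50.2 kcal/mol in electronic energy above the minimum at the reactant end of the path at B3LYP/def2-SVP//B3LYP-D3(BJ)/def2-SVP in the gas phase. The third value is a barrier of 58.8 kcal/mol in electronic energy above the minimum at the reactant end of the path at M06-2X/def2-TZVP//B3LYP-D3(BJ)/def2-SVP in the gas phase. The fourth is a barrier of 57.8 kcal/mol in electronic energy above the minimum at the reactant end of the path at ωB97M-V/def2-TZVP//B3LYP-D3(BJ)/def2-SVP in the gas phase.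

What do the two fragments cost relative to the starting molecule? The optimisation level yields a reaction energy in electronic energy between the minima at the two ends of the path at B3LYP-D3(BJ)/def2-SVP in the gas phase that comes to 13.1 kcal/mol. The dispersion-free single point has a reaction energy in electronic energy between the minima at the two ends of the path at B3LYP/def2-SVP//B3LYP-D3(BJ)/def2-SVP in the gas phase that comes to 11.4 kcal/mol. Then comes a reaction energy in electronic energy between the minima at the two ends of the path at M06-2X/def2-TZVP//B3LYP-D3(BJ)/def2-SVP in the gas phase that comes to 19.4 kcal/mol. The series closes with a reaction energy in electronic energy between the minima at the two ends of the path at ωB97M-V/def2-TZVP//B3LYP-D3(BJ)/def2-SVP in the gas phase that comes to 18.9 kcal/mol.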